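Which groups sit on the atoms of the ring in `C[c:6]1[n:4][n:1](-c2ccc(Cl)cc2)[c:3](=O)[o:5]1`? The ring has five members: C6, N4, N1, C3 and O5, bonded in that order and closed by the bond from O5 to C6. A methyl group stands on C6. N1 bears a phenyl ring, and that ring carries a chlorine para to its bond to N1. C3, the neighbour of N1, bears a carbonyl oxygen outside the ring. N4 bears no group, and its only neighbours are C6 and N1. O5 links C3 to C6.

What becomes of this ring? The step is drawn as `C[c:6]1[n:4][n:1](-c2ccc(Cl)cc2)[c:3](=O)[o:5]1>>C[C:6]#[N+:4][N-:1]c1ccc(Cl)cc1.O=[C:3]=[O:5]`.

The step drawn here, read from left to right, is a loss of carbon dioxide from a 1,3,4-oxadiazol-2(3H)-one to a nitrile imine.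

Which bonds break? Two of them do: C6-O5 and N1-C3. Each joins the part of the ring that holds C3 and O5 to the part that holds C6, N4 and N1. With both broken, the ring is open and the molecule has become two molecules. No new bond forms between atoms that were apart in the reactant. C3 departs with O5 and the carbonyl oxygen. C6, N4 and N1 remain bonded as a chain, with the methyl group at one end and the chlorophenyl group at the other.

What is new in the products? In `C[C:6]#[N+:4][N-:1]c1ccc(Cl)cc1`, C6-N4, a double bond in the localised drawing of the ring, rises to a triple bond. N4 now carries a formal positive charge and N1 a formal negative charge, and the molecule as a whole is neutral. In `O=[C:3]=[O:5]`, C3-O5 rises to a double bond, and C3 now bears two double bonds, one to O5 and one to the former carbonyl oxygen.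

Both barriers count from the reactant at its lowest located minimum, at B3LYP-D3(BJ)/def2-SVP, with geometries and harmonic frequencies of that level, as an ideal gas at 298.15 K and 1 atm; in this class one molecule passes through the saddle point. Added here are the changes in zero-point energy and thermal enthalpy and the entropy term, which is minus the temperature times the change in entropy. In electronic energy 54.1 kcal/mol, in free energy 48.2 kcal/mol: this reaction's correction comes to -5.9 kcal/mol. The entropy term alone comes to -3.2 kcal/mol: a single molecule keeps its translation and nearly all its rotation on the way to the saddle point. Over 83 counted reactions of the class: a median of -5.0 kcal/mol, -5.7 kcal/mol to -4.2 kcal/mol for four in five; here it lies under that range. For a further reaction of the class: its electronic barrier less 5.0 kcal/mol, margin 0.8 kcal/mol: enough in at least four of five counted reactions. 54.1 kcal/mol less 5.0 kcal/mol leaves 49.1 kcal/mol; computed: 48.2 kcal/mol; the gap, 0.9 kcal/mol, lies outside the margin.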